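Student: Which atoms change partners in this step, and what does it tell me about a further step of the same class?

Tutor: Let us take it slowly and start from the drawing: `COC(=O)[N-:6][N+:3](C)=[CH2:4].N#CC[CH:8]=[CH2:1]>>COC(=O)[N:6]1[N:3](C)[CH2:4][C@@H:8](CC#N)[CH2:1]1`. The step drawn here, read from left to right, is a 1,3-dipolar cycloaddition of an azomethine imine to an alkene. Begin with what sits on the reacting atoms. The azomethine imine is `COC(=O)[N-:6][N+:3](C)=[CH2:4]`. N6 carries the formal negative charge and bears a methoxycarbonyl group, bonded to it through the carbonyl carbon. Its neighbour N3 carries the formal positive charge and a methyl group, and it is double-bonded to C4, a methylene end. The alkene is `N#CC[CH:8]=[CH2:1]`. C1 is its methylene end, while C8 carries one hydrogen and a cyanomethyl group, with the cyano group one carbon away from C8. The product side is a single neutral molecule, `COC(=O)[N:6]1[N:3](C)[CH2:4][C@@H:8](CC#N)[CH2:1]1`. Two bonds form: C4-C8 joins the methylene end of the azomethine imine to the substituted alkene carbon, and N6-C1 joins the formerly negative nitrogen to the methylene end of the alkene. C4-N3 drops to a single bond, and C8-C1 drops to a single bond. The new ring has five members: N6, N3, C4, C8 and C1. C8 is a stereocentre in the product as drawn.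

Each reaction energy is taken between the separate, relaxed molecules of the two sides; only the level of the energy changes: the geometries are those of B3LYP-D3(BJ)/def2-SVP; the comparison is of electronic energies in the gas phase. The reaction energy of this step is -50.7 kcal/mol at B3LYP-D3(BJ)/def2-SVP, -42.4 kcal/mol at B3LYP-D3(BJ)/def2-TZVP; the shift is +8.3 kcal/mol. Over 238 counted steps of this class, the shift has a median of +8.8 kcal/mol, eight of ten from +8.0 kcal/mol to +10.1 kcal/mol; this step, one of those counted, lies inside that span. As to a further step of the class, the estimate of the reaction energy at B3LYP-D3(BJ)/def2-TZVP is the value at B3LYP-D3(BJ)/def2-SVP plus 8.8 kcal/mol, usually to within 1.3 kcal/mol, as far as that span reaches from the median; that margin is on the change of level alone. For this step the rule yields -50.7 kcal/mol plus 8.8 kcal/mol, that is -41.9 kcal/mol, where B3LYP-D3(BJ)/def2-TZVP gives -42.4 kcal/mol, 0.5 kcal/mol away, inside the margin.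

How often such an estimate holds was counted on some computed cases of the class; for further cases it may hold less often.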